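I start with what is drawn. One ester is `C[C:6](=[O:5])[O:4][CH2:7][CH2:1]c1ncco1`. The other is `C[C:6](=[O:5])[O:4][CH2:7][CH2:1]C1CCC1`. Both carry an acetate whose oxygen O4 sits on C7. C7 is joined to C1. C1 holds H1 and the one group that differs: an oxazol-2-yl ring in one member, a cyclobutyl ring in the other. Everything else is the same.

Now I write the step out. `C[C:6](=[O:5])[O:4][CH2:7][CH2:1]c1ncco1>>C[C:6]([OH:5])=[O:4].c1coc([CH:1]=[CH2:7])n1` is the oxazol-2-yl case, and `C[C:6](=[O:5])[O:4][CH2:7][CH2:1]C1CCC1>>C[C:6]([OH:5])=[O:4].C1CC([CH:1]=[CH2:7])C1` is the cyclobutyl case. H1 leaves C1 and goes to the carbonyl oxygen O5. H1-O5 forms. H1-C1 breaks. C7-O4 breaks. C1-C7 and C6-O4 rise to double bonds, and C6-O5 drops to a single bond. Acetic acid comes off, and the ring group is left on a new alkene. At the transition state the reacting atoms form a ring of six atoms. The changed group stands directly on C1, an atom that loses a bond. I commit to that picture.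

What would one expect from the structures alone? The forecaster pictured the cyclobutyl group as a simple alkyl substituent. It thought that this ring would offer no conjugation to the forming double bond. The forecaster reasoned that the oxazol-2-yl group would withdraw electron density from C1 and would loosen the hydrogen there. Its ring should also conjugate with the forming double bond. The forecaster concluded that the oxazol-2-yl member would have the lower barrier, and it guessed a figure for the gap.

Now the energies. The level is ωB97M-V/def2-TZVP//B3LYP-D3(BJ)/def2-SVP in the gas phase and the energies are given in electronic energy, unless something else is named; a barrier is counted from the reactant at its lowest located minimum. The blind forecast that the oxazol-2-yl member would have the lower barrier holds: the barrier in electronic energy above the reactant at its lowest located minimum at ωB97M-V/def2-TZVP//B3LYP-D3(BJ)/def2-SVP in the gas phase for the oxazol-2-yl member, 46.5 kcal/mol, is lower than that for the cyclobutyl member, 52.9 kcal/mol. As to the size of the gap, the blind forecast of 3.0 kcal/mol for the gap by which the oxazol-2-yl member would lie below the other, both barriers taken in electronic energy above the reactant at its lowest located minimum at ωB97M-V/def2-TZVP//B3LYP-D3(BJ)/def2-SVP in the gas phase, came out 3.4 kcal/mol too small. For the rest of my reasoning, the barrier in electronic energy above the reactant at its lowest located minimum at ωB97M-V/def2-TZVP//B3LYP-D3(BJ)/def2-SVP in the gas phase of the cyclobutyl member lies 6.4 kcal/mol above that of the oxazol-2-yl member.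

I now look inside the two transition states. The bond orders are of Wiberg's kind, in the IAO basis and the charges are IAO charges, at B3LYP-D3(BJ)/def2-SVP. The group stands on C1. The bond to ask about next is H1-C1. H1-C1 at the transition state of the cyclobutyl member, 1.32 Å, is shorter than that bond at the transition state of the oxazol-2-yl member, 1.47 Å. The hydrogen has a partner at its other side, O5. H1-O5 at the transition state of the cyclobutyl member, 1.31 Å, is longer than that bond at the transition state of the oxazol-2-yl member, 1.17 Å. Then I turn to C7-O4, on the neighbour of C1. C7-O4 at the transition state of the oxazol-2-yl member, 1.78 Å, is shorter than that bond at the transition state of the cyclobutyl member, 1.98 Å.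

How evenly do the bonds change within each member? At the transition state of the oxazol-2-yl member, H1-C1 is further along than C7-O4, and at the transition state of the oxazol-2-yl member, H1-O5 is further along than C7-O4. C7-O4 and H1-C1 are about equally far along at the transition state of the cyclobutyl member. Where do these saddle points stand on the path? The transition state is central in both members.

Charges next. I take the reacting atoms one by one. The charge on C1 at the transition state of the oxazol-2-yl member, -0.39 e, is more negative than that at the transition state of the cyclobutyl member, -0.32 e. The charge on O4 at the transition state of the cyclobutyl member, -0.46 e, is more negative than that at the transition state of the oxazol-2-yl member, -0.38 e, and the charge on O5 at the transition state of the cyclobutyl member, -0.48 e, is more negative than that at the transition state of the oxazol-2-yl member, -0.43 e. At C7, the charge on C7 at the transition state of the oxazol-2-yl member, -0.05 e, and that at the transition state of the cyclobutyl member, -0.05 e, are about the same.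

That leaves the products. The reaction energy in electronic energy between the separate, relaxed molecules of the two sides at ωB97M-V/def2-TZVP//B3LYP-D3(BJ)/def2-SVP in the gas phase for the oxazol-2-yl member, 16.1 kcal/mol, is lower than that for the cyclobutyl member, 17.5 kcal/mol.

Does the barrier go along with the C7-O4 distance at the transition state?

In this pair the lower barrier in electronic energy above the reactant at its lowest located minimum at ωB97M-V/def2-TZVP//B3LYP-D3(BJ)/def2-SVP in the gas phase goes with the shorter C7-O4 distance at the transition state.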